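Let us begin with what the forecaster could see: the drawn structures and the bonds that change, and none of the calculated numbers. Here is the board: `Fc1ccc([C@]2(C[C@]3(CCOC3)OCC2)CC[N:8](CCC[CH2:1][Br:6])Cc2sccc2)cc1>>c1ccc(s1)C[N+:8]1([CH2:1]CCC1)CC[C@@]1(c2ccc(F)cc2)CCO[C@]2(COCC2)C1.[Br-:6]`.

As drawn, the step is a cyclisation in which an amine displaces bromide from its own chain.

On the left, N8 is a neutral nitrogen with three carbon neighbours: a thienylmethyl group, an ethyl link to the ring that bears the fluorophenyl group, and a chain of four carbons. C1 is the terminal carbon of that chain, and C1 bears Br6. On the right, N8-C1 forms and C1-Br6 breaks. The drawn product holds a new five-membered ring with a positive nitrogen, and bromide is the second product.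

The forecaster reasoned that charge would separate between a neutral reactant and an ion pair, and that this would raise the cost. It thought that bromide would leave readily from a primary carbon and that a tertiary amine would be a strong nucleophile. The forecaster expected the ammonium centre to hold the departing bromide electrostatically. From these pulls the forecaster inferred a figure for the barrier. It expected a late transition state, since much of the charge would have to develop before the bromide could leave. C1-Br6 should be strongly stretched on that reading. N8-C1 should be fairly short there and should stay clearly longer than the final bond. The forecaster judged that the ring constraint and the groups on nitrogen would keep it from being shorter.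

Now we turn to the calculation. A neural network potential named OrbMol v2 yielded both geometries and energies. Numbers mean gas-phase electronic energy, counted from the reactant-side minimum, unless noted.

Let us write the balance of the step on the board: we have a reaction energy that comes to -1.6 kcal/mol from start to end of the path, with the products together as an ion pair. And how high is the climb? We find a 25.5 kcal/mol barrier. The blind guess of 21.0 kcal/mol for the barrier proved 4.5 kcal/mol too low. The path began from a single initial conformer.

How far have the two bonds changed? GFN2-xTB gave the Wiberg bond orders. On the board go an N8-C1 bond order of 0.32 in the transition structure and a C1-Br6 bond order of 0.56. By these bond orders, the transition state lies earlier than the forecaster expected.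

Now the lengths. For the leaving bromide we write a C1-Br6 distance of 1.95 Å at the reactant end, and next to it comes a C1-Br6 distance of 2.48 Å at the saddle. The guess of 2.60 Å for C1-Br6 was 0.12 Å too long.

For the attacking nitrogen we write an N8-C1 distance of 1.51 Å at the product end of the path, and next to it comes an N8-C1 distance of 2.04 Å at the transition state. The guess of 2.05 Å for N8-C1 proved 0.01 Å too long. The potential approximates ωB97M-V/def2-TZVPD.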